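`c1cc([C:9](c2ccncc2)=[O+:4][O-:5])ccn1.C[OH:8]`

What does each molecule in this step look like, and which bonds differ between the two sides?

Begin with the groups at the reacting atoms: C9 carries two pyridine rings, and its third neighbour is O4, which is joined in turn to O5. On the other partner, O8 carries a methyl group and H8. The step as drawn is `c1cc([C:9](c2ccncc2)=[O+:4][O-:5])ccn1.C[OH:8]>>C[O:8][C:9](c1ccncc1)(c1ccncc1)[O:4][OH:5]`. The step drawn here, read from left to right, is an addition of the O-H bond of a single water or alcohol molecule across a carbonyl oxide, computed in the gas phase.

Take the left side one molecule at a time. The carbonyl oxide, `[O-:5][O+:4]=[C:9](c1ccncc1)c1ccncc1`, has C9 doubly bonded to O4; O4 bears a formal positive charge and O5 a formal negative charge. Each of its rings has six atoms, one of them nitrogen. The ring carbon opposite that nitrogen is the point of attachment to C9. The partner of the carbonyl oxide is methanol, `CO`.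

The right side holds a single molecule, `C[O:8][C:9]([O:4][OH:5])(c1ccncc1)c1ccncc1`, and it carries no formal charges. In it, C9 has four neighbours: O8, O4 and one carbon from each ring. The methyl group and O8 now make up a methoxy group on C9, while O4, O5 and H8 make up a hydroperoxy group on the same carbon.

Now compare the bonds of the two sides. C9-O8 is a new bond, and O5-H8 is a new bond. O8-H8 is gone. C9-O4 drops to a single bond.

By reaction energy is meant the difference between the separate, relaxed molecules of the two sides; the energies are electronic, in the gas phase; one set of geometries, optimised at B3LYP-D3(BJ)/def2-SVP, serves both levels. From M06-2X/def2-TZVP to ωB97M-V/def2-TZVP this step's reaction energy goes from -48.7 kcal/mol to -48.3 kcal/mol: a shift of +0.4 kcal/mol. In this class, with 95 steps counted, the median shift is +1.6 kcal/mol and eight of ten fall between +0.5 kcal/mol and +2.2 kcal/mol; this step, one of those counted, lies under that span. For a further step of this class, the reaction energy at ωB97M-V/def2-TZVP is estimated as the one at M06-2X/def2-TZVP plus 1.6 kcal/mol, give or take 1.1 kcal/mol (how far the span above reaches from its median); such a margin covers the move from one level to the other and says nothing of the error left at the second. For this step the rule yields -48.7 kcal/mol plus 1.6 kcal/mol, that is -47.1 kcal/mol; the value computed at ωB97M-V/def2-TZVP is -48.3 kcal/mol; the difference, 1.2 kcal/mol, is outside the margin.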